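Let us start at the reactant end of the path, with both molecules on the board as they are drawn, and write the whole step beside them: `C/[C:7](c1ccccc1Cl)=[S+:4]\[O-:5].N#C[C:8]#[C:6]C#N>>C[C@:7]1(c2ccccc2Cl)[S:4][O:5][C:6](C#N)=[C:8]1C#N`. The step drawn here, read from left to right, is a 1,3-dipolar cycloaddition of a sulfine (a thiocarbonyl oxide) to an alkyne.

On the left we have `C/[C:7](=[S+:4]\[O-:5])c1ccccc1Cl`. C7 carries a methyl group, a phenyl ring with a chlorine atom next to the point of attachment, and a double bond to S4. S4 bears a positive formal charge and is bonded to O5, which bears a negative one. The other molecule, `N#C[C:8]#[C:6]C#N`, has a triple bond between C8 and C6, and each of these two carbons carries a cyano group.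

Now the right-hand side. Two bonds form: C7-C8 and O5-C6. The product as drawn holds a ring of five atoms. Going round it we meet C7, S4, O5, C6 and C8. C7-S4 drops to a single bond, and C8-C6 is drawn triple on the left and double on the right. S4 stays bonded to C7 and to O5, and in the drawn ring neither S4 nor O5 bears a formal charge. C7 keeps its methyl group and its chlorinated ring, while C6 and C8 each keep their cyano group.

Two things go on the board now. Energies are given in electronic energy at B3LYP-D3(BJ)/def2-SVP in the gas phase, unless something else is named, and a barrier is counted from the complex of the two partners. The bond orders are of Wiberg's kind, in the IAO basis.

Along the path we watch C7 and C8, and O5 and C6: 1% into the stretch of the path in which the bonds change, the electronic energy at B3LYP-D3(BJ)/def2-SVP in the gas phase stands at 7.7 kcal/mol above the complex of the two partners; C7-C8 is 2.79 Å long (bond order 0.04), O5-C6 is 2.42 Å long (0.08).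

Now the saddle point. We want to know where it lies and how high it stands. Where does the transition state lie? The transition state lies at 38% of the stretch of the path in which the bonds change. How high does it stand? The climb comes out as a barrier of 16.6 kcal/mol in electronic energy above the complex of the two partners at B3LYP-D3(BJ)/def2-SVP in the gas phase. Beside it stands a barrier of 22.1 kcal/mol in electronic energy above the complex of the two partners at ωB97M-V/def2-TZVP//B3LYP-D3(BJ)/def2-SVP in the gas phase. How far have the two forming bonds come there? The two forming bonds have made 30% of their change in bond order at the transition state, on average: by that measure (under 40% early, over 60% late) it is early; where it lies on the way, in per cent of the stretch, is another measure. The path has a single stage.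

Next we look again at C7 and C8, and at O5 and C6: 50% into the stretch of the path in which the bonds change, the electronic energy at B3LYP-D3(BJ)/def2-SVP in the gas phase stands at 13.5 kcal/mol above the complex of the two partners; C7-C8 is 2.31 Å long (bond order 0.37), O5-C6 is 1.72 Å long (0.64). At 50% of that stretch the path is not yet at its end: the energy there lies 59.3 kcal/mol above the minimum at the product end of the path. For the whole step the calculation gives a reaction energy of -45.8 kcal/mol in electronic energy between the minima at the two ends of the path at B3LYP-D3(BJ)/def2-SVP in the gas phase.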